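Two bonds have to change in `CC(=O)C1(C(C)=O)CC[C:4](=[O+:7][O-:1])[CH2:6]C1>>CC(=O)C1(C(C)=O)CC[C:4]([O:7][OH:1])=[CH:6]C1`: H6-O1 forms and H6-C6 breaks. The step drawn here, read from left to right, is a 1,4-shift of a hydrogen from the syn alkyl group of a carbonyl oxide to its end oxygen. What can be read from the drawing? O1 is the end oxygen, joined to O7, and O7 stands on C4; H6 stands on C6, the neighbour of C4. The six-membered ring carries two acetyl groups on one carbon, and these take no part in the drawn change. Between the two sides, C4-O7 drops to a single bond and C6-C4 rises to a double bond.

What has to be known? How high is the barrier, what is the reaction energy, and how far does each number differ from level to level? The saddle point and the minima on both sides were optimised at B3LYP-D3(BJ)/def2-SVP, and every other level here is a single point on those geometries. Here the level is B3LYP-D3(BJ)/def2-SVP in the gas phase, energies are told in electronic energy and a barrier is measured from the reactant at its lowest located minimum, save where something else is named.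

What does the geometry's own level say? The calculation finds a barrier that comes to 14.3 kcal/mol above the reactant at its lowest located minimum, in electronic energy at B3LYP-D3(BJ)/def2-SVP in the gas phase. For the whole step it has a reaction energy that comes to -19.4 kcal/mol between the reactant and the product, each at its lowest located minimum, in electronic energy at B3LYP-D3(BJ)/def2-SVP in the gas phase.

Those figures belong to one level, and a sceptic asks for others. Take M06-2X/6-31G(d), which yields a barrier that comes to 15.8 kcal/mol above the reactant at its lowest located minimum, in electronic energy at M06-2X/6-31G(d)//B3LYP-D3(BJ)/def2-SVP in the gas phase. The step there shows a reaction energy that comes to -21.7 kcal/mol between the reactant and the product, each at its lowest located minimum, in electronic energy at M06-2X/6-31G(d)//B3LYP-D3(BJ)/def2-SVP in the gas phase. How large is the shift? Set against B3LYP-D3(BJ)/def2-SVP, M06-2X/6-31G(d)//B3LYP-D3(BJ)/def2-SVP raises the barrier, counted from the reactant at its lowest located minimum, by 1.5 kcal/mol; both barriers are in electronic energy in the gas phase.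

Now PBE0-D3(BJ)/def2-SVP, with a barrier that comes to 12.5 kcal/mol above the reactant at its lowest located minimum, in electronic energy at PBE0-D3(BJ)/def2-SVP//B3LYP-D3(BJ)/def2-SVP in the gas phase. Its figure for the step is a reaction energy that comes to -20.0 kcal/mol between the reactant and the product, each at its lowest located minimum, in electronic energy at PBE0-D3(BJ)/def2-SVP//B3LYP-D3(BJ)/def2-SVP in the gas phase. And the shift? Set against B3LYP-D3(BJ)/def2-SVP, PBE0-D3(BJ)/def2-SVP//B3LYP-D3(BJ)/def2-SVP lowers the barrier, counted from the reactant at its lowest located minimum, by 1.8 kcal/mol; both barriers are in electronic energy in the gas phase.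

Two further levels differ from each other in basis set, so they belong side by side. Next to check is ωB97X-D/def2-SVP, and the calculation has a barrier that comes to 14.3 kcal/mol above the reactant at its lowest located minimum, in electronic energy at ωB97X-D/def2-SVP//B3LYP-D3(BJ)/def2-SVP in the gas phase. Beside it stands a reaction energy that comes to -20.6 kcal/mol between the reactant and the product, each at its lowest located minimum, in electronic energy at ωB97X-D/def2-SVP//B3LYP-D3(BJ)/def2-SVP in the gas phase. What is its shift? Set against B3LYP-D3(BJ)/def2-SVP, ωB97X-D/def2-SVP//B3LYP-D3(BJ)/def2-SVP moves the barrier, counted from the reactant at its lowest located minimum, by 0.0 kcal/mol: the two values count as about the same; both barriers are in electronic energy in the gas phase.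

What comes with ωB97X-D/def2-TZVP? The single point carries a barrier that comes to 16.0 kcal/mol above the reactant at its lowest located minimum, in electronic energy at ωB97X-D/def2-TZVP//B3LYP-D3(BJ)/def2-SVP in the gas phase. For the step it has a reaction energy that comes to -19.3 kcal/mol between the reactant and the product, each at its lowest located minimum, in electronic energy at ωB97X-D/def2-TZVP//B3LYP-D3(BJ)/def2-SVP in the gas phase. Against the geometry's own level, the answer is plain: set against B3LYP-D3(BJ)/def2-SVP, ωB97X-D/def2-TZVP//B3LYP-D3(BJ)/def2-SVP raises the barrier, counted from the reactant at its lowest located minimum, by 1.7 kcal/mol; both barriers are in electronic energy in the gas phase.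

One level remains, ωB97M-V/def2-TZVP, with a barrier that comes to 14.0 kcal/mol above the reactant at its lowest located minimum, in electronic energy at ωB97M-V/def2-TZVP//B3LYP-D3(BJ)/def2-SVP in the gas phase. The step there comes out with a reaction energy that comes to -22.2 kcal/mol between the reactant and the product, each at its lowest located minimum, in electronic energy at ωB97M-V/def2-TZVP//B3LYP-D3(BJ)/def2-SVP in the gas phase. What is the last shift? Set against B3LYP-D3(BJ)/def2-SVP, ωB97M-V/def2-TZVP//B3LYP-D3(BJ)/def2-SVP moves the barrier, counted from the reactant at its lowest located minimum, by 0.3 kcal/mol: the two values count as about the same; both barriers are in electronic energy in the gas phase.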